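The structures come first. The cyclopropyl member is drawn as `Cl[C:7]([CH:5]=[CH2:1])=[CH2:6].C/[N:9]=[CH:3]/C1CC1>>C[N:9]1[CH2:6][C:7](Cl)=[CH:5][CH2:1][C@@H:3]1C1CC1`. The 1,3-dioxolan-2-yl member is drawn as `Cl[C:7]([CH:5]=[CH2:1])=[CH2:6].C/[N:9]=[CH:3]/C1OCCO1>>C[N:9]1[CH2:6][C:7](Cl)=[CH:5][CH2:1][C@H:3]1C1OCCO1`. The diene is the same in both, with chlorine on C7 and methylene ends at C1 and C6. The imine carries a methyl group on N9 in both. Only the group on C3 differs. The 1,3-dioxolan-2-yl group joins C3 through a carbon that bears two ring oxygens. The cyclopropyl group joins C3 through a carbon of a three-membered ring. C3 is a reacting atom: the new bond C1-C3 forms there. The other new bond is C6-N9. C5-C7 rises to a double bond. C1-C5, C7-C6 and C3-N9 each drop to a single bond. The product ring holds six atoms: N9, C6, C7, C5, C1 and C3. Both paths are endo.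

The change sits right on the bond-forming carbon. The forecaster reasoned that the two oxygens would withdraw electron density from C3. It reasoned that this should lower the empty orbital of the imine double bond. The forecaster thought the cyclopropyl ring would donate into that double bond and raise the empty orbital. The forecaster concluded that the 1,3-dioxolan-2-yl member would have the lower barrier. It guessed a figure for the gap as well.

The level is ωB97M-V/def2-TZVP//B3LYP-D3(BJ)/def2-SVP in the gas phase, the energies are given in electronic energy and a barrier is counted from the separated molecules, unless something else is named. For the ranking of the two members, the blind forecast that the 1,3-dioxolan-2-yl member would have the lower barrier holds: the barrier in electronic energy above the separated molecules at ωB97M-V/def2-TZVP//B3LYP-D3(BJ)/def2-SVP in the gas phase for the cyclopropyl member, 27.6 kcal/mol, is higher than that for the 1,3-dioxolan-2-yl member, 25.5 kcal/mol. The blind forecast of 2.0 kcal/mol for the gap by which the 1,3-dioxolan-2-yl member would lie below the other, both barriers taken in electronic energy above the separated molecules at ωB97M-V/def2-TZVP//B3LYP-D3(BJ)/def2-SVP in the gas phase, came out 0.1 kcal/mol too small, which counts as a hit. Now I note that the barrier in electronic energy above the separated molecules at ωB97M-V/def2-TZVP//B3LYP-D3(BJ)/def2-SVP in the gas phase of the cyclopropyl member lies 2.1 kcal/mol above that of the 1,3-dioxolan-2-yl member.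

On to the transition states. By bond order is meant the Wiberg bond order in the IAO basis, by charge the IAO charge, at B3LYP-D3(BJ)/def2-SVP. The group stands on C3. The bond to ask about now is C1-C3. C1-C3 at the transition state of the cyclopropyl member, 2.47 Å, is longer than that bond at the transition state of the 1,3-dioxolan-2-yl member, 2.15 Å. Then comes C6-N9. C6-N9 at the transition state of the 1,3-dioxolan-2-yl member, 2.13 Å, is longer than that bond at the transition state of the cyclopropyl member, 1.84 Å. I weigh the two bonds inside each member. At the transition state of the cyclopropyl member, C6-N9 is further along than C1-C3, while C1-C3 and C6-N9 are about equally far along at the transition state of the 1,3-dioxolan-2-yl member. I place each saddle point on the path next. The transition state of the cyclopropyl member is central, while the transition state of the 1,3-dioxolan-2-yl member is early.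

Where does each step end? The reaction energy in electronic energy between the separate, relaxed molecules of the two sides at ωB97M-V/def2-TZVP//B3LYP-D3(BJ)/def2-SVP in the gas phase for the 1,3-dioxolan-2-yl member, -36.9 kcal/mol, is lower than that for the cyclopropyl member, -33.8 kcal/mol. One more pair of barriers belongs here: the barrier in electronic energy above the separated molecules at B3LYP-D3(BJ)/def2-SVP in the gas phase for the cyclopropyl member, 21.3 kcal/mol, is higher than that for the 1,3-dioxolan-2-yl member, 17.5 kcal/mol.

Next I look at the charges on the reacting atoms, member against member. The charge on N9 at the transition state of the 1,3-dioxolan-2-yl member, -0.29 e, is more negative than that at the transition state of the cyclopropyl member, -0.20 e. The charge on C6 at the transition state of the cyclopropyl member, -0.18 e, is more positive than that at the transition state of the 1,3-dioxolan-2-yl member, -0.21 e. The charge on C1 at the transition state of the 1,3-dioxolan-2-yl member, -0.29 e, is more positive than that at the transition state of the cyclopropyl member, -0.35 e. Does the charge on C1 at the transition state go along with the barrier here? In this pair the lower barrier in electronic energy above the separated molecules at ωB97M-V/def2-TZVP//B3LYP-D3(BJ)/def2-SVP in the gas phase goes with the less negative charge on C1 at the transition state.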